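In `CS(=O)(=O)[N:6]=[N+:5]=[N-:3].C=CC[CH:1]=[CH2:2]>>C=CC[C@H:1]1[N:6](S(C)(=O)=O)[N:5]=[N:3][CH2:2]1`, N6 of the azide carries a methylsulfonyl group, N5 is the middle nitrogen, and N3 is the bare far end. On the alkene side, C1 bears an allyl chain and C2 is a terminal methylene end.

As drawn, from left to right, this step is a 1,3-dipolar cycloaddition of an azide to an alkene.

Which bonds change? As drawn, N6-C1 and N3-C2 are the two new bonds, C1-C2 drops to a single bond, and N6-N5 drops to a single bond. The product is a five-membered ring of three nitrogen atoms and two carbon atoms, and the allyl chain keeps its double bond.

What should the climb cost? The forecaster reasoned that both partners would have to distort toward the ring before bonding paid back. It expected the sulfonyl group to ease this somewhat compared with an alkyl azide.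

What should the step release? The forecaster reasoned that two pi bonds would become two sigma bonds. It expected a clearly exothermic step, though less so than an addition to a triple bond. The sulfonyl group should make the adduct somewhat more stable than a simple alkyl azide would.

How high is the saddle point? For that height, unless something else is named, barriers are counted from the separated molecules and given in electronic energy, in the gas phase, at ωB97M-V/def2-TZVP//B3LYP-D3(BJ)/def2-SVP. The calculation finds a 17.1 kcal/mol barrier at ωB97M-V/def2-TZVP//B3LYP-D3(BJ)/def2-SVP in the gas phase, in electronic energy, above the separated molecules. The blind forecast of 18.0 kcal/mol for the barrier in electronic energy above the separated molecules at ωB97M-V/def2-TZVP//B3LYP-D3(BJ)/def2-SVP in the gas phase turned out 0.9 kcal/mol too high, which counts as a hit.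

What happens when other kinds of energy are quoted for this same saddle point? With zero-point energy included, the step has an 18.6 kcal/mol barrier at ωB97M-V/def2-TZVP//B3LYP-D3(BJ)/def2-SVP in the gas phase, in electronic energy with zero-point energy, above the separated molecules. The enthalpy of activation is the heat content of the saddle point minus that of the separated molecules, with zero-point and thermal motion counted in. Its value here makes a 17.8 kcal/mol barrier at ωB97M-V/def2-TZVP//B3LYP-D3(BJ)/def2-SVP in the gas phase, in enthalpy, above the separated molecules. In free energy, the step arrives at a 31.5 kcal/mol barrier at ωB97M-V/def2-TZVP//B3LYP-D3(BJ)/def2-SVP in the gas phase, in free energy (harmonic, 1 atm), above the separated molecules. The treatment of the low modes gives a 32.0 kcal/mol barrier at ωB97M-V/def2-TZVP//B3LYP-D3(BJ)/def2-SVP in the gas phase, in free energy (low modes after Grimme, 1 atm), above the separated molecules. The choice of standard state comes next, and the calculation returns a 29.6 kcal/mol barrier at ωB97M-V/def2-TZVP//B3LYP-D3(BJ)/def2-SVP in the gas phase, in free energy (harmonic, 1 M), above the separated molecules and a 30.1 kcal/mol barrier at ωB97M-V/def2-TZVP//B3LYP-D3(BJ)/def2-SVP in the gas phase, in free energy (low modes after Grimme, 1 M), above the separated molecules.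

Where does the step lead? The path ends with a -25.8 kcal/mol reaction energy at ωB97M-V/def2-TZVP//B3LYP-D3(BJ)/def2-SVP in the gas phase, in electronic energy, between the minima at the two ends of the path. The geometry level has a -22.2 kcal/mol reaction energy at B3LYP-D3(BJ)/def2-SVP in the gas phase, in electronic energy, between the minima at the two ends of the path. The two sides show a -32.4 kcal/mol reaction energy at ωB97M-V/def2-TZVP//B3LYP-D3(BJ)/def2-SVP in the gas phase, in electronic energy, between the separate, relaxed molecules of the two sides. The blind forecast of -31.0 kcal/mol for the reaction energy in electronic energy between the separate, relaxed molecules of the two sides at ωB97M-V/def2-TZVP//B3LYP-D3(BJ)/def2-SVP in the gas phase turned out 1.4 kcal/mol too high, which counts as a hit.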